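`C[C:6](=O)[O:9][N-:5][C:7](=[O:1])[C:4]1(c2ccccc2F)CC1`

Study notes, working from the structures up. The anionic centre is N5, and it carries two groups: the oxygen O9, itself bonded to the acetyl carbon C6, and the carbonyl carbon C7, which holds O1. C7 is bonded to C4, a ring carbon that also bears a fluorophenyl group. The small ring as drawn is a cyclopropane, three carbons. The fluorine sits on the benzene ring carbon next to the one attached to the cyclopropane.

The step as drawn: `C[C:6](=O)[O:9][N-:5][C:7](=[O:1])[C:4]1(c2ccccc2F)CC1>>C[C:6](=O)[O-:9].Fc1ccccc1[C:4]1([N:5]=[C:7]=[O:1])CC1`

As drawn, from left to right, this step is a Lossen rearrangement of an O-acyl hydroxamate anion to an isocyanate and a carboxylate ion.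

Comparing the two sides, C4-N5 forms, while C4-C7 and N5-O9 break. So C4 ends up on N5, and O9 leaves with C6 as the acetate ion, which carries the negative charge. In the reactant the chain runs N5, C7, C4; in the product it runs C7, N5, C4. C7-N5 rises to a double bond, and N5, C7 and O1 make up the isocyanate group on the ring. Open items for these notes: where the saddle point lies, how high it is, and in which order the bonds go.

By bond order is meant the Wiberg bond order in the IAO basis, by charge the IAO charge. The setting, unless another is named: electronic energy, B3LYP-D3(BJ)/ma-def2-SVP (with p functions on hydrogen), a conductor-like polarizable continuum model of water, with a barrier measured from the minimum at the reactant end of the path; the geometries were optimised in that medium too.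

Eyes on C4, N5 and O9: 2% of the way along the stretch of the path in which the bonds change, the electronic energy at B3LYP-D3(BJ)/ma-def2-SVP (with p functions on hydrogen) in a conductor-like polarizable continuum model of water lies 8.9 kcal/mol above the minimum at the reactant end of the path; C4-N5 measures 2.35 Å (bond order 0.03), C4-C7 measures 1.57 Å (0.88), N5-O9 measures 1.62 Å (0.80).

Where does the transition state lie? The transition state is reached at 40% of the stretch of the path in which the bonds change.

How high is it? The calculation gives a barrier of 25.8 kcal/mol in electronic energy above the minimum at the reactant end of the path at B3LYP-D3(BJ)/ma-def2-SVP (with p functions on hydrogen) in a conductor-like polarizable continuum model of water. Next to it stands a barrier of 30.0 kcal/mol in electronic energy above the minimum at the reactant end of the path at ωB97M-V/def2-TZVP//B3LYP-D3(BJ)/ma-def2-SVP (with p functions on hydrogen) in a conductor-like polarizable continuum model of water.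

Where do the three drawn bonds stand at that point? At the transition state the three forming and breaking bonds stand, on average, at 47% of their change in bond order; under 40% counts as early and over 60% as late, so it is central; the per cent of the stretch measures something else, the place on the way.

And N5-O9 against the other two there? At the transition state, N5-O9 is further along than C4-N5, and at the transition state, C4-C7 is less advanced than N5-O9.

Do the bonds change together or one after the other? Along the path N5-O9 changes before C4-N5, and along the path N5-O9 changes before C4-C7. Along the path the bonds change in one stage.

Back to C4, N5 and O9: 99% of the way along the stretch of the path in which the bonds change, the electronic energy at B3LYP-D3(BJ)/ma-def2-SVP (with p functions on hydrogen) in a conductor-like polarizable continuum model of water lies 14.7 kcal/mol below the minimum at the reactant end of the path; C4-N5 measures 1.49 Å (bond order 0.88), C4-C7 measures 2.14 Å (0.05), N5-O9 measures 2.74 Å (0.01).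

At 99% of that stretch the path is not yet at its end: the energy there lies 19.5 kcal/mol above the minimum at the product end of the path. The step has a -34.2 kcal/mol reaction energy in electronic energy between the minima at the two ends of the path at B3LYP-D3(BJ)/ma-def2-SVP (with p functions on hydrogen) in a conductor-like polarizable continuum model of water.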